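I start with what the forecaster could see. It had the two drawn molecules, the list of bonds that change, the method and the medium. It had no energy, no length and no bond order from the calculation. I take the same starting point and read the structures.

The reaction is `C[C:3](C)=[C:2](C)[CH3:6].[NH:7]=[CH2:5]>>C[C:3](C)([CH2:5][NH2:7])[C:2](C)=[CH2:6]`. To fix the names, partner A is `C[C:3](C)=[C:2](C)[CH3:6]`, which bears C2, C3, C6 and H6, and partner B is `[CH2:5]=[NH:7]`, which bears C5 and N7. In partner A the atoms C3 and C2 share a double bond, and each of them carries two methyl groups. One of the methyl groups on C2 is C6, and H6 is one of its hydrogens. Partner B is a methylene carbon, C5, doubly bonded to N7, which carries one hydrogen. Now I read the product. C3-C5 forms. N7-H6 forms. C6-H6 breaks. C3-C2 drops to a single bond, C2-C6 rises to a double bond, and C5-N7 drops to a single bond. I count the atoms involved: C3, C2, C6, H6, N7, C5. At the transition state the reacting atoms form a ring of six.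

Next, the forecaster's reasoning. The forecaster reasoned that partner B would be a weak acceptor for the attack of C3 on C5, with nothing on either of its atoms to draw electron density away. The forecaster thought that the four methyl groups would make C3 a good nucleophilic carbon, but it reasoned that C3 should be hard to reach, being about to become quaternary. The forecaster mistakenly judged that a hydrogen from a primary methyl group should be the poorest kind to hand over; in thermal ene reactions it is usually handed over more readily than a tertiary one. The forecaster weighed these points and expected a barrier on the costly side. For the geometry, the forecaster expected the forming carbon-carbon contact to be still long at the saddle point. It expected the hydrogen to sit roughly midway between C6 and N7. The forecaster assumed that making and breaking would each be about midway, and it concluded that the transition state should be central.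

Now the calculation, one item at a time. I begin with the carbon-carbon contact. The optimised saddle point has C3-C5 measuring 2.19 Å at the transition state, and the path ends with C3-C5 measuring 1.57 Å at the product end of the path. The blind forecast of 2.15 Å for C3-C5 at the transition state is 0.04 Å shorter than the calculated value and counts as a hit.

Then the hydrogen. On the acceptor side I find N7-H6 measuring 1.34 Å. On that distance, the forecast of 1.35 Å for N7-H6 is 0.01 Å longer than the calculated value and counts as a hit. On the side it leaves, the same structure shows C6-H6 measuring 1.37 Å, set against C6-H6 measuring 1.11 Å at the reactant end of the path. What moves at the saddle point? The structure carries a single imaginary frequency of 1499i cm-1. Within that mode, N7-H6 makes up 50% of the stretching of the three forming and breaking bonds in the imaginary mode, and C6-H6 makes up 49% of the stretching of the three forming and breaking bonds in the imaginary mode.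

How far have the bonds come? I need a convention for that: charges are IAO charges and bond orders are Wiberg bond orders in the IAO basis, at B3LYP-D3(BJ)/def2-SVP. For the carbon-carbon bond, C3-C5 has covered 39% of the way to its product bond order at the transition state. For the two bonds to hydrogen, N7-H6 has covered 47% of the way to its product bond order, and C6-H6 has covered 51% of the way to its product bond order. Over the set, on average the three forming and breaking bonds stand at 46% of their change in bond order. The calculation also assigns a synchronicity of 0.93 at the transition state. As to where the saddle point lies on the path, the blind forecast that the transition state would be central holds: the saddle point is central.

What remains is the energy. The convention comes in here: barriers are counted from the separated molecules; unless something else is named they are given in electronic energy, in the gas phase, at M06-2X/def2-TZVP//B3LYP-D3(BJ)/def2-SVP. I split the climb at the geometry level into its parts. Bending the two molecules into their saddle-point shapes has its price, and the electronic distortion energy of partner A at B3LYP-D3(BJ)/def2-SVP in the gas phase, 33.7 kcal/mol, is larger than that of partner B, 7.1 kcal/mol. Against that stands an electronic interaction energy of -21.4 kcal/mol between the two distorted partners at the transition state at B3LYP-D3(BJ)/def2-SVP in the gas phase. The geometry level itself yields a barrier of 19.5 kcal/mol in electronic energy above the separated molecules at B3LYP-D3(BJ)/def2-SVP in the gas phase. The single-point energy on that geometry gives a barrier of 24.8 kcal/mol in electronic energy above the separated molecules at M06-2X/def2-TZVP//B3LYP-D3(BJ)/def2-SVP in the gas phase. The blind forecast of 30.0 kcal/mol for the barrier in electronic energy above the separated molecules at M06-2X/def2-TZVP//B3LYP-D3(BJ)/def2-SVP in the gas phase lies 5.2 kcal/mol over the calculated value.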